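The ring in which the bonds change is where to start, and the reaction that holds it is `C/[CH:9]=[CH:1]\[O:2][B:5](C)C.C[CH:8]=[O:6]>>C[C@@H:9]([CH:1]=[O:2])[C@@H:8](C)[O:6][B:5](C)C`. As drawn, from left to right, this step is an aldol addition of a boron enolate to an aldehyde over a ring of six in which boron passes from the enolate's oxygen to the aldehyde's. What has to be known at the outset? Which atoms make up that ring. Reading the labels, the reacting atoms at the saddle point are B5, O2, C1, C9, C8 and O6, a ring of six, and its shape is a chair. In that ring, C9-C8 forms, B5-O6 forms and O2-B5 breaks. C1-O2 rises to a double bond. C9-C1 drops to a single bond, and so does O6-C8.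

Where do the structures behind the energies come from? The saddle point and the minima on both sides were optimised at B3LYP-D3(BJ)/def2-SVP, and every other level here is a single point on those geometries. Two questions stay open. How high is the barrier, and how much does that number depend on the level chosen? Every number needs its terms fixed: what follows is electronic energy at B3LYP-D3(BJ)/def2-SVP in the gas phase wherever nothing else is named, with each barrier counted from the separated molecules.

A careful reader asks for the differences before the barriers themselves. Take the first single-point level: going from B3LYP-D3(BJ)/def2-SVP to B3LYP/def2-SVP//B3LYP-D3(BJ)/def2-SVP, in electronic energy in the gas phase, raises the barrier, counted from the separated molecules, by 9.6 kcal/mol. And with a different basis set? Going from B3LYP-D3(BJ)/def2-SVP to B3LYP/6-31G(d)//B3LYP-D3(BJ)/def2-SVP, in electronic energy in the gas phase, raises the barrier, counted from the separated molecules, by 10.3 kcal/mol (this shift includes the effect of dropping the dispersion correction). And with the remaining level? Going from B3LYP-D3(BJ)/def2-SVP to PBE0-D3(BJ)/def2-SVP//B3LYP-D3(BJ)/def2-SVP, in electronic energy in the gas phase, lowers the barrier, counted from the separated molecules, by 2.0 kcal/mol.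

Now the barriers themselves, each with its level named. The step has a barrier in electronic energy above the separated molecules at B3LYP-D3(BJ)/def2-SVP in the gas phase that comes to 4.6 kcal/mol. Taking the others in the same sequence, the step has a barrier in electronic energy above the separated molecules at B3LYP/def2-SVP//B3LYP-D3(BJ)/def2-SVP in the gas phase that comes to 14.2 kcal/mol. Next comes a barrier in electronic energy above the separated molecules at B3LYP/6-31G(d)//B3LYP-D3(BJ)/def2-SVP in the gas phase that comes to 14.9 kcal/mol. Last stands a barrier in electronic energy above the separated molecules at PBE0-D3(BJ)/def2-SVP//B3LYP-D3(BJ)/def2-SVP in the gas phase that comes to 2.6 kcal/mol.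

One quantity is still unasked: what separates the two sides of the step? The calculation assigns it a -23.6 kcal/mol reaction energy in electronic energy between the separate, relaxed molecules of the two sides at B3LYP-D3(BJ)/def2-SVP in the gas phase. In the same sequence, the step then shows a -17.0 kcal/mol reaction energy in electronic energy between the separate, relaxed molecules of the two sides at B3LYP/def2-SVP//B3LYP-D3(BJ)/def2-SVP in the gas phase. Next comes a -17.6 kcal/mol reaction energy in electronic energy between the separate, relaxed molecules of the two sides at B3LYP/6-31G(d)//B3LYP-D3(BJ)/def2-SVP in the gas phase. Last stands a -27.3 kcal/mol reaction energy in electronic energy between the separate, relaxed molecules of the two sides at PBE0-D3(BJ)/def2-SVP//B3LYP-D3(BJ)/def2-SVP in the gas phase.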